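`C[C:4]1(C)[C:1](=O)[O:2][C@@H:5]1c1ccncc1`

Two methyl groups sit on C4, and a hydrogen and a pyridine ring sit on C5, in `C[C:4]1(C)[C:1](=O)[O:2][C@@H:5]1c1ccncc1>>C[C:4](C)=[CH:5]c1ccncc1.O=[C:1]=[O:2]`. As drawn, from left to right, this step is a loss of carbon dioxide from a beta-lactone ([2+2] cycloreversion to an alkene).

What makes up the reactant? Its lactone ring has four members, in the sequence C1, O2, C5, C4, with C4 bonded back to C1. C1 is the carbonyl carbon: it bears a doubly bound oxygen outside the ring, single bonds to O2 and C4, and no hydrogen. O2 is the ring oxygen, the ester oxygen between C1 and C5.

What surrounds the other two ring atoms? C4 is quaternary: it is joined to C1, C5 and the two methyl groups. C5 carries its one hydrogen, O2, C4 and the pyridine ring, and it is the one stereocentre drawn. The pyridine ring is joined to C5 through the carbon opposite its nitrogen, and that nitrogen bears no charge and no substituent.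

Which bonds change? Two bonds of the ring break: C4-C1 and C5-O2. C4-C5 rises to a double bond, and O2-C1 rises to a double bond. No hydrogen moves, and the methyl groups and the pyridine ring stay on their carbons.

What comes out? Two neutral molecules. One is the alkene `C[C:4](C)=[CH:5]c1ccncc1`, with a new double bond between C4, which bears the two methyl groups, and C5, which bears its hydrogen and the pyridine ring. The other is `O=[C:1]=[O:2]`, whose C1 holds O2 and the former carbonyl oxygen, each by a double bond. The stereocentre at C5 is gone.

Geometries from B3LYP-D3(BJ)/def2-SVP; on them electronic energies in the gas phase, barriers from the reactant at its lowest located minimum. Between B3LYP-D3(BJ)/def2-SVP and B3LYP-D3(BJ)/def2-TZVP this step's barrier moves by -2.9 kcal/mol: from 39.3 kcal/mol to 36.4 kcal/mol. In its class, 167 steps computed alike, the same change comes to -3.1 kcal/mol in the median and to between -3.9 kcal/mol and -2.3 kcal/mol in eight of ten: this step lies inside that span. For a next step of this class computed alike: add the class's median to the barrier at B3LYP-D3(BJ)/def2-SVP and allow for 0.8 kcal/mol: in eight of ten or more of these steps the sum lay that near the barrier at B3LYP-D3(BJ)/def2-TZVP. For this step the sum is 36.2 kcal/mol and the barrier at B3LYP-D3(BJ)/def2-TZVP 36.4 kcal/mol: 0.2 kcal/mol apart, within the allowance; without the median added the miss is 2.9 kcal/mol; this step is one of the 167 steps counted. On the same geometries the more reliable ωB97M-V/def2-TZVP gives this step a barrier of 45.7 kcal/mol.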